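A: Take the drawn structures: `c1cccc(-c2cc(c(CN(C)C)cc2)/[CH:5]=[CH:8]/[C:7](=O)c2c(cc(OC)cc2)F)c1.C(CO)[S-:9]>>c1(CN(C)C)c([C@@H:5](/[CH:8]=[C:7](\c2c(cc(OC)cc2)F)[O-])[S:9]CCO)cc(cc1)-c1ccccc1`. On the left, S9 carries the negative charge of the hydroxyethanethiolate, and the substrate has an open chain running from the ketone carbon C7 through C8 to C5. C5 bears a ring with a phenyl group and a dimethylaminomethyl group. C7 bears a ring with a methoxy group and a fluorine.

B: And on the right?

A: S9 is bonded to C5, and the oxygen on C7 carries the negative charge. C5-S9 forms, C8-C5 and the carbon-oxygen double bond at C7 fall to single bonds, and C7-C8 turns into a double bond. As drawn, the step is a conjugate addition of a thiolate to an unsaturated carbonyl compound.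

B: What can be reasoned from that alone?

A: The forecaster was shown the drawings, the bonds that change, the method and the questions, and no number. The forecaster reasoned that ion-dipole attraction in the gas phase should hold the reactants together, with the hydroxyl group also in contact with sulfur. It reasoned that part of this attraction should be lost at the transition state, since charge would have to leave sulfur and the hydroxyl contact should weaken. It thought that this loss should raise the barrier.

B: And what pulls the other way?

A: The forecaster judged the fluorinated aryl ketone a good acceptor of charge. It thought the fluorine next to the carbonyl should help the developing enolate, though the methoxy group would donate a little.

B: And at C5?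

A: The forecaster expected addition there to give up the conjugation of the ring with the alkene. It thought the amine lone pair would offer no help to the incoming anion. The forecaster guessed one figure for the barrier from this balance.

B: And the forming bond?

A: The forecaster reasoned that it should lie well beyond a normal carbon-sulfur single bond at the saddle point. It thought the large radius of sulfur and its diffuse anion should keep that bond long.

B: What kind of calculation do we have to set against this?

A: The energies and geometries were obtained with a neural network potential named OrbMol v2. The potential stands in for ωB97M-V with def2-TZVPD. Energies and geometries both include a correction from a small network taught on related steps at the potential's target DFT level. The measure is gas-phase electronic energy, from the partners' complex.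

B: How high is the barrier?

A: The computation yields a barrier of 9.8 kcal/mol. The blind forecast of 8.0 kcal/mol for the barrier lies 1.8 kcal/mol under the calculated value. The barrier is counted from a single arrangement and conformer of the partners, and a lower one may exist.

B: And the two sides against each other?

A: This step carries an 8.6 kcal/mol reaction energy from one end of the path to the other.

B: Now the bonds.

A: GFN2-xTB yielded the Wiberg bond orders and the charges. The computed structure shows a bond order of 0.47 for C5-S9 at the transition state, a bond order of 1.36 for C8-C5 and a bond order of 1.31 for C7-C8.

B: Where has the charge gone?

A: The hydroxyethanethiolate has given up electron density at the transition state, and the substrate has taken up electron density at the saddle point.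

B: How long is the new bond?

A: The product has C5-S9 at 1.95 Å at the path's end. The saddle point has C5-S9 at 2.25 Å. The guess of 2.40 Å for C5-S9 is 0.15 Å longer than the calculated value. Not drawn is a hydrogen bond at all three points, from a hydroxyl hydrogen to S9. One barrier of the step, forward or back, is near the error of the method. The saddle point lies below the separated partners.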